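The forecaster thought at once of a cycloaddition in which a five-membered ring with one oxygen atom supplies four carbon atoms. It reasoned that the carbon-carbon double bond of the aldehyde partner would supply the other two. The whole change as drawn is `Br[c:9]1[cH:4][cH:5]o[cH:7]1.C/[CH:8]=[CH:3]/C=O>>C[C@@H:8]1[C@@H:5]2O[C@@H:7]([C:9](Br)=[CH:4]2)[C@H:3]1C=O`. Partner A is `Br[c:9]1[cH:4][cH:5]o[cH:7]1`, which bears C4, C5, C7 and C9, and partner B is `C/[CH:8]=[CH:3]/C=O`, which bears C3 and C8.

What must happen can be read off the drawing. C5-C8 forms and C7-C3 forms, and the reacting atoms close a ring of six atoms. C8-C3, C4-C5 and C7-C9 each drop to a single bond. C4-C9 rises to a double bond.

How high should the climb be? The forecaster reasoned that the ring would have to distort and give up its delocalization. It expected the barrier to stand above that of an open-chain diene for this reason. The forecaster thought that the bromine on C9 would push the barrier up somewhat. It expected the endo arrangement, with the aldehyde's carbonyl group s-cis to the C8-C3 double bond, to give part of that cost back.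

Which new bond should be the tighter one? The forecaster argued that C8 would be drawn more strongly toward the end of the diene, so that C5-C8 should be the shorter of the two. It expected the methyl group on C8 to temper the difference, so that the gap should be moderate.

Where on the path should the saddle point lie? The forecaster judged that both distances would still be removed from their final values and that the ring would be only partly puckered. It concluded that the transition state should be central.

Now the calculation, beginning with the geometry. The optimised saddle point carries a single imaginary frequency of 416i cm-1, and it has C5-C8 measuring 1.87 Å at the transition state. On this distance, the forecast of 2.22 Å for C5-C8 is 0.35 Å longer than the calculated value.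

The other new bond comes next. The same structure shows C7-C3 measuring 2.53 Å. The forecast of 2.48 Å for C7-C3 is 0.05 Å shorter than the calculated value and counts as a hit.

How are the two bonds weighted in the motion over the saddle point? C5-C8 makes up 79% of the stretching of the two forming bonds in the imaginary mode. Once the path has run out, the product has C5-C8 measuring 1.57 Å at the product end of the path and C7-C3 measuring 1.58 Å.

How much charge passes between the partners? A convention is needed here: charges are IAO charges and bond orders are Wiberg bond orders in the IAO basis, at B3LYP-D3(BJ)/def2-SVP. In the computed structure partner A has given up 0.18 e of charge at the transition state, and partner B has taken up 0.18 e of charge at the transition state.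

How far have the bonds come? By bond order, C5-C8 has made 61% of its change in bond order at the transition state, whereas C7-C3 has made 27% of its change in bond order. Over both bonds, the two forming bonds have made 44% of their change in bond order on average. As to the place of the saddle point on the path, the blind forecast that the transition state would be central holds: this is a central transition state.

What does the product side offer in energy? For all energies, the level is ωB97M-V/def2-TZVP//B3LYP-D3(BJ)/def2-SVP in the gas phase and the energies are given in electronic energy, unless something else is named; a barrier is counted from the separated molecules. The calculation finds a -12.1 kcal/mol reaction energy in electronic energy between the separate, relaxed molecules of the two sides at ωB97M-V/def2-TZVP//B3LYP-D3(BJ)/def2-SVP in the gas phase.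

Does a surrounding medium matter to the climb? In the one test, going from the gas phase to the SMD (solvation model based on density) continuum model of toluene at B3LYP-D3(BJ)/def2-SVP, in electronic energy, moves the barrier, counted from the separated molecules, by 0.7 kcal/mol, which counts as about the same. In the other, going from the gas phase to the SMD (solvation model based on density) continuum model of acetonitrile at B3LYP-D3(BJ)/def2-SVP, in electronic energy, moves the barrier, counted from the separated molecules, by 0.3 kcal/mol, which counts as about the same.

The height of the climb is what remains. With a second functional the result is a barrier in electronic energy above the separated molecules at PBE0-D3(BJ)/def2-TZVP//B3LYP-D3(BJ)/def2-SVP in the gas phase that comes to 16.1 kcal/mol. The reference method yields a barrier in electronic energy above the separated molecules at ωB97M-V/def2-TZVP//B3LYP-D3(BJ)/def2-SVP in the gas phase that comes to 20.5 kcal/mol. For the height, the blind forecast of 23.0 kcal/mol for the barrier in electronic energy above the separated molecules at ωB97M-V/def2-TZVP//B3LYP-D3(BJ)/def2-SVP in the gas phase lies 2.5 kcal/mol over the calculated value.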